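`CC[N+:7](=[CH2:9])[O-:8].CN(C)C(=O)C[C:1]#[CH:5]`

I start with the nitrone. N7 carries an ethyl group and the formal positive charge, O8 carries the formal negative charge, and C9 is a bare methylene end. Now the alkyne. C5 bears a hydrogen. C1 bears a methylene, and that methylene bears the dimethylamide group.

I write the step out: `CC[N+:7](=[CH2:9])[O-:8].CN(C)C(=O)C[C:1]#[CH:5]>>CC[N:7]1[CH2:9][CH:5]=[C:1](CC(=O)N(C)C)[O:8]1`.

As drawn, from left to right, this step is a 1,3-dipolar cycloaddition of a nitrone to an alkyne.

Two bonds form: C9-C5 and O8-C1. C9-N7 drops to a single bond. In the product, C5-C1 is drawn double. That product has a ring of five atoms.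

Before any number, I take the forecaster's line. The forecaster reasoned that bending the linear triple bond should cost energy on the way up. The forecaster reasoned that this nitrone and this alkyne should get no special activation. The forecaster reasoned that the step should release heat because two new single bonds would replace pi bonds. It expected the product's ring to keep a carbon-carbon double bond and to release more heat on that account.

How high is the climb? Energies are given in electronic energy at ωB97M-V/def2-TZVP//B3LYP-D3(BJ)/def2-SVP in the gas phase and a barrier is counted from the separated molecules, unless something else is named. The calculation arrives at an 11.6 kcal/mol barrier at ωB97M-V/def2-TZVP//B3LYP-D3(BJ)/def2-SVP in the gas phase, in electronic energy, above the separated molecules. The blind forecast of 14.5 kcal/mol for the barrier in electronic energy above the separated molecules at ωB97M-V/def2-TZVP//B3LYP-D3(BJ)/def2-SVP in the gas phase lies 2.9 kcal/mol over the calculated value.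

Now I ask where the count starts. The two partners can settle into a complex on the way in. From there I get a 19.3 kcal/mol barrier at ωB97M-V/def2-TZVP//B3LYP-D3(BJ)/def2-SVP in the gas phase, in electronic energy, above the complex of the two partners. Counted from the complex of the two partners the barrier in electronic energy at B3LYP-D3(BJ)/def2-SVP in the gas phase is 10.7 kcal/mol higher than counted from the separated molecules. Keep basis-set superposition in mind: with a double-zeta basis, partners that sit close use each other's basis functions, so the complex and the saddle point both come out a few kcal/mol too low relative to the separated molecules.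

I keep the structures and change the method. One set of structures, the saddle point and the minima on both sides as optimised at B3LYP-D3(BJ)/def2-SVP, gives a barrier in electronic energy above the separated molecules in the gas phase of 4.9 kcal/mol at B3LYP-D3(BJ)/def2-SVP, 11.3 kcal/mol at M06-2X/6-311+G(d,p), 4.2 kcal/mol at PBE0-D3(BJ)/def2-SVP, 9.9 kcal/mol at PBE0-D3(BJ)/def2-TZVP and 11.6 kcal/mol at ωB97M-V/def2-TZVP. I take the shifts one by one. Going from B3LYP-D3(BJ)/def2-SVP to PBE0-D3(BJ)/def2-SVP//B3LYP-D3(BJ)/def2-SVP, in electronic energy in the gas phase, moves the barrier, counted from the separated molecules, by 0.7 kcal/mol: the two values count as about the same. Next, going from B3LYP-D3(BJ)/def2-SVP to PBE0-D3(BJ)/def2-TZVP//B3LYP-D3(BJ)/def2-SVP, in electronic energy in the gas phase, raises the barrier, counted from the separated molecules, by 5.0 kcal/mol. Then, going from B3LYP-D3(BJ)/def2-SVP to M06-2X/6-311+G(d,p)//B3LYP-D3(BJ)/def2-SVP, in electronic energy in the gas phase, raises the barrier, counted from the separated molecules, by 6.4 kcal/mol.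

The surrounding medium comes last. Going from the gas phase to a conductor-like polarizable continuum model of toluene at B3LYP-D3(BJ)/def2-SVP, in electronic energy, raises the barrier, counted from the separated molecules, by 2.6 kcal/mol, and going from the gas phase to the SMD (solvation model based on density) continuum model of toluene at B3LYP-D3(BJ)/def2-SVP, in electronic energy, raises the barrier, counted from the separated molecules, by 2.6 kcal/mol. For the other medium, going from the gas phase to a conductor-like polarizable continuum model of acetonitrile at B3LYP-D3(BJ)/def2-SVP, in electronic energy, raises the barrier, counted from the separated molecules, by 4.8 kcal/mol, and going from the gas phase to the SMD (solvation model based on density) continuum model of acetonitrile at B3LYP-D3(BJ)/def2-SVP, in electronic energy, raises the barrier, counted from the separated molecules, by 4.0 kcal/mol.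

Where does the step lead? The step ends at a -51.9 kcal/mol reaction energy at ωB97M-V/def2-TZVP//B3LYP-D3(BJ)/def2-SVP in the gas phase, in electronic energy, between the separate, relaxed molecules of the two sides. The blind forecast of -47.0 kcal/mol for the reaction energy in electronic energy between the separate, relaxed molecules of the two sides at ωB97M-V/def2-TZVP//B3LYP-D3(BJ)/def2-SVP in the gas phase lies 4.9 kcal/mol over the calculated value. The path shows a -44.2 kcal/mol reaction energy at ωB97M-V/def2-TZVP//B3LYP-D3(BJ)/def2-SVP in the gas phase, in electronic energy, between the minima at the two ends of the path. I also find a -41.8 kcal/mol reaction energy at B3LYP-D3(BJ)/def2-SVP in the gas phase, in electronic energy, between the minima at the two ends of the path.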